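Notes to self on one step, drawn out so I can reason from it later: `C[C:6](=[CH2:10])/[CH:2]=[CH:1]\[CH:9]=[CH:8]/[CH2:7]c1ccccc1>>C/[C:6]([CH3:10])=[CH:2]/[CH:1]=[CH:9]\[CH:8]=[CH:7]\c1ccccc1`.

The forecaster pictured a conjugated triene here, with the hydrogen H7 at one end of the chain and an empty terminus at the other.

Now what the drawing itself says. H7 is bonded to C7, and C7 also carries the phenyl ring. The chain runs C7, C8, C9, C1, C2, C6, C10, which makes seven carbons, and C10 is the methylene end on C6. C6 also bears a methyl group. H7-C7 breaks and H7-C10 forms. Along the chain, C7-C8, C9-C1 and C2-C6 each rise to a double bond, while C8-C9, C1-C2 and C6-C10 each drop to a single bond. In the reactant, C7 is a saturated carbon between the ring and the chain. In the product, the ring hangs directly on the double bond C7-C8, and C6 carries two methyl groups, one of them built from C10 and H7.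

As drawn, from left to right, this step is a [1,7]-sigmatropic hydrogen shift.

Back to the forecaster's reasoning, which I want in front of me before any number. The forecaster reasoned that the phenyl ring would ease the loss of the bond to C7. The forecaster argued that the product would gain in two ways: the phenyl ring would come into full conjugation with the triene, and the alkene end around the methyl group would add stabilisation as well. From this the forecaster concluded that the step should run clearly downhill. It reasoned that a downhill step should have an early transition state, one resembling the reactant. The breaking bond to C7 should be stretched only moderately, and the forming bond to C10 should still be long. The forecaster also expected the exothermicity to lower the barrier. The forecaster guessed one value for the barrier and one for each of the two distances to H7.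

So, three questions to work through: what the hydrogen's two distances are, how far its two bonds have come, and how high the climb is.

Start with the geometry. The calculation locates a transition state with a single imaginary frequency of 1391i cm-1. The path has a single stage. Of the stretching of the two forming and breaking bonds in the imaginary mode, H7-C10 makes up 52%.

Now the C7 side of the hydrogen. The reactant has an H7-C7 distance of 1.11 Å at the reactant end of the path. The optimised saddle structure has an H7-C7 distance of 1.33 Å at the transition state. The forecast of 1.38 Å for H7-C7 came out 0.05 Å too long, which counts as a hit.

Next the C10 side, where the computed structure has an H7-C10 distance of 1.41 Å. The forecast of 1.50 Å for H7-C10 came out 0.09 Å too long, which counts as a hit. The migration ends with an H7-C10 distance of 1.11 Å at the product end of the path.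

How far have the bonds come? The bond orders are of Wiberg's kind, in the IAO basis and the charges are IAO charges, at B3LYP-D3(BJ)/def2-SVP. The hydrogen's two bonds carry a bond order of 0.48 for H7-C7 at the transition state and a bond order of 0.41 for H7-C10. H7-C7 stands at 48% of its change in bond order, and H7-C10 stands at 43% of its change in bond order. On average the two forming and breaking bonds stand at 46% of their change in bond order. On the look of the transition state: the blind forecast that the transition state would be early does not hold: the transition state is central. H7-C7 and H7-C10 are about equally far along at the transition state.

The chain comes next, and I take the bonds that rise to a double bond apart from those that drop to a single bond. The former carry a bond order of 1.27 for C7-C8 at the transition state, a bond order of 1.36 for C9-C1 and a bond order of 1.36 for C2-C6. The latter carry a bond order of 1.52 for C8-C9, a bond order of 1.47 for C1-C2 and a bond order of 1.39 for C6-C10.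

For the charges I keep each atom's two ends of the comparison side by side. The migrating hydrogen has a charge of 0.14 e on H7 at the reactant end of the path and a charge of 0.16 e on H7 at the transition state. The carbon it leaves has a charge of -0.24 e on C7 at the reactant end of the path and a charge of -0.20 e on C7 at the transition state. The carbon receiving it has a charge of -0.30 e on C10 at the reactant end of the path and a charge of -0.33 e on C10 at the transition state.

Energies go in last. Energies are given in electronic energy at ωB97M-V/def2-TZVP//B3LYP-D3(BJ)/def2-SVP in the gas phase, unless something else is named, and a barrier is counted from the reactant at its lowest located minimum. For the overall step the calculation gives a -8.1 kcal/mol reaction energy in electronic energy between the separate, relaxed molecules of the two sides at ωB97M-V/def2-TZVP//B3LYP-D3(BJ)/def2-SVP in the gas phase. And how high is the climb? The step has a barrier in electronic energy above the reactant at its lowest located minimum at ωB97M-V/def2-TZVP//B3LYP-D3(BJ)/def2-SVP in the gas phase that comes to 23.0 kcal/mol. The blind forecast of 22.0 kcal/mol for the barrier in electronic energy above the reactant at its lowest located minimum at ωB97M-V/def2-TZVP//B3LYP-D3(BJ)/def2-SVP in the gas phase came out 1.0 kcal/mol too low, which counts as a hit.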